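Question: for the step `[H]/N=[C:9](/N)[CH2:6][CH2:5][N:2](C)N>>[CH2:6]=[CH2:5].[H]/N=[C:9](/N)[N:2](C)N`, how high is the barrier at the level of the geometries, and what do the other levels give for it?

Read the reactant `[H]/N=[C:9](/N)[CH2:6][CH2:5][N:2](C)N` as drawn. C9 is the carbon of an amidine group: it carries an imine nitrogen, an amino group and the methylene carbon C6. C6 is joined to a second methylene carbon, C5, and C5 is joined to N2. N2 also bears a methyl group and an amino group. In the products, N2 sits directly on C9 in `[H]/N=[C:9](/N)[N:2](C)N`, and the two methylene carbons leave as `[CH2:6]=[CH2:5]`. Two bonds break and one forms. C6-C9 breaks, C5-N2 breaks, N2-C9 forms, and C5-C6 rises to a double bond. At the saddle point the reacting atoms N2, C5, C6 and C9 form a ring of four atoms.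

What does it cost to reach this saddle point, and where does the product side lie? One convention comes ahead of the energies: unless something else is named, an energy here is an electronic energy at B3LYP-D3(BJ)/def2-SVP in the gas phase, and a barrier is counted from the minimum at the reactant end of the path. For the climb the calculation finds a barrier of 73.0 kcal/mol in electronic energy above the minimum at the reactant end of the path at B3LYP-D3(BJ)/def2-SVP in the gas phase. The ethene and its partner are reached with a reaction energy in electronic energy between the minima at the two ends of the path at B3LYP-D3(BJ)/def2-SVP in the gas phase that comes to 14.4 kcal/mol.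

How do these two quantities look at the remaining levels, each taken as a single point on the optimised structures? Take them in turn, beginning with the one that keeps the basis set. There the step has a barrier of 75.1 kcal/mol in electronic energy above the minimum at the reactant end of the path at B3LYP/def2-SVP//B3LYP-D3(BJ)/def2-SVP in the gas phase, along with a reaction energy in electronic energy between the minima at the two ends of the path at B3LYP/def2-SVP//B3LYP-D3(BJ)/def2-SVP in the gas phase that comes to 13.0 kcal/mol. As for the shift, in electronic energy in the gas phase, the change from B3LYP-D3(BJ)/def2-SVP to B3LYP/def2-SVP//B3LYP-D3(BJ)/def2-SVP raises the barrier, counted from the minimum at the reactant end of the path, by 2.1 kcal/mol.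

Next come the two levels with the other basis set. One of them yields a barrier of 73.1 kcal/mol in electronic energy above the minimum at the reactant end of the path at M06-2X/def2-TZVP//B3LYP-D3(BJ)/def2-SVP in the gas phase, beside a reaction energy in electronic energy between the minima at the two ends of the path at M06-2X/def2-TZVP//B3LYP-D3(BJ)/def2-SVP in the gas phase that comes to 13.8 kcal/mol. In electronic energy in the gas phase, the change from B3LYP-D3(BJ)/def2-SVP to M06-2X/def2-TZVP//B3LYP-D3(BJ)/def2-SVP moves the barrier, counted from the minimum at the reactant end of the path, by 0.2 kcal/mol, which counts as about the same.

The remaining level assigns the step a barrier of 73.3 kcal/mol in electronic energy above the minimum at the reactant end of the path at ωB97M-V/def2-TZVP//B3LYP-D3(BJ)/def2-SVP in the gas phase, and with it a reaction energy in electronic energy between the minima at the two ends of the path at ωB97M-V/def2-TZVP//B3LYP-D3(BJ)/def2-SVP in the gas phase that comes to 14.2 kcal/mol. In electronic energy in the gas phase, the change from B3LYP-D3(BJ)/def2-SVP to ωB97M-V/def2-TZVP//B3LYP-D3(BJ)/def2-SVP moves the barrier, counted from the minimum at the reactant end of the path, by 0.3 kcal/mol, which counts as about the same.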